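The pentafluorophenyl member: `C/[C:3](c1c(F)c(F)c(F)c(F)c1F)=[S+:4]\[O-:6].C[C:8]#[C:7]Br>>C[C@@:3]1(c2c(F)c(F)c(F)c(F)c2F)[S:4][O:6][C:7](Br)=[C:8]1C`

The 4-bromophenyl member: `C/[C:3](c1ccc(Br)cc1)=[S+:4]\[O-:6].C[C:8]#[C:7]Br>>C[C@:3]1(c2ccc(Br)cc2)[S:4][O:6][C:7](Br)=[C:8]1C`

The two reactions drawn here belong to one class: read from left to right, each is a 1,3-dipolar cycloaddition of a sulfine (a thiocarbonyl oxide) to an alkyne.

A single group sets the two structures apart: the aryl group on C3, which is a pentafluorophenyl ring in the pentafluorophenyl member and a 4-bromophenyl ring in the 4-bromophenyl member. The pentafluorophenyl ring carries fluorine on all five free positions; the 4-bromophenyl ring carries one bromine para to its bond to C3 and hydrogen on the other four. All else in the drawings is common to both members, except the hand drawn at C3 in the products, which is arbitrary, as each reaction gives both enantiomers. The sulfine consists of C3, S4 and O6: C3 also bears a methyl group and is double-bonded to S4, which carries a formal positive charge, and S4 is singly bonded to O6, which carries a formal negative charge. The alkyne partner has a methyl group on C8 and a bromine atom on C7. Two bonds form: C3-C8 joins one end of the sulfine to the methyl-bearing alkyne carbon, and O6-C7 joins the other end to the bromine-bearing carbon. No bond is drawn as breaking outright. C3-S4 drops to a single bond, and C8-C7 drops to a double bond. The changed aryl group sits directly on C3, an atom that gains a bond in the reaction. Each product is an uncharged five-membered ring of C3, S4, O6, C7 and C8, in which C7 retains its bromine, C8 its methyl group, and C3 its methyl and aryl groups.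

Every barrier below is an electronic energy at B3LYP-D3(BJ)/def2-SVP; which barrier is the lower is said only for gaps over 1.0 kcal/mol; for either member a barrier is the height above the separated molecules; the geometries come from the gas phase for both media.

The pentafluorophenyl member's barrier stands at 15.7 kcal/mol and the 4-bromophenyl member's at 13.9 kcal/mol in the gas phase: the two lie 1.8 kcal/mol apart, and the 4-bromophenyl member has the lower barrier.

The pentafluorophenyl member comes to a barrier of 16.8 kcal/mol in a conductor-like polarizable continuum model of toluene, the 4-bromophenyl member to one of 15.2 kcal/mol; the gap is 1.6 kcal/mol, and the lower barrier is the 4-bromophenyl member's.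

The change from the gas phase to the conductor-like model of toluene moves the pentafluorophenyl member's barrier by +1.1 kcal/mol and the 4-bromophenyl member's by +1.3 kcal/mol; taken as the 4-bromophenyl member's barrier less the pentafluorophenyl member's, the gap is -1.8 kcal/mol in the gas phase and -1.6 kcal/mol in the conductor-like model of toluene, a move of 0.2 kcal/mol.

Taking the counted pairs of the class together, 562 pairs of 457 reactions, by size, the median move is 1.6 kcal/mol for a barrier and 0.2 kcal/mol for a gap, and eight gaps of ten move by 0.5 kcal/mol or less; 276 of the pairs have a gap that is called in the gas phase: in the conductor-like model of toluene the order is kept in 243 of these, turned round in none and too close to call in 33; the count holds this pair too.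

As for a further pair of this class, the gap in the conductor-like model of toluene is usually found within 0.5 kcal/mol of the gap in the gas phase; against a gap's 0.2 kcal/mol, a barrier's own median move is 1.6 kcal/mol: twice as much or more; these numbers leave aside how near the continuum model comes to the truth.

For this pair the gap's move is 0.2 kcal/mol: within the 0.5 kcal/mol of eight in ten; the 4-bromophenyl member has the lower barrier in the gas phase and in the conductor-like model of toluene alike: the order holds.

How often such an estimate holds was counted on some computed cases of the class; for further cases it may hold less often.

Oxidised sulfur needs a larger basis than def2-SVP. Outside that comparison, on the same geometries, the more reliable ωB97M-V/def2-TZVP gives gas-phase barriers of 25.9 kcal/mol for the pentafluorophenyl member and 23.4 kcal/mol for the 4-bromophenyl member.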